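`C/[N+:4]([O-:8])=[CH:1]/C1CC1.O=C1OC[CH:7]=[CH:2]1>>C[N:4]1[O:8][C@@H:2]2C(=O)OC[C@@H:7]2[C@H:1]1C1CC1`

`C/[CH:1]=[N+:4](/C)[O-:8].O=C1OC[CH:7]=[CH:2]1>>C[C@H:1]1[N:4](C)[O:8][C@@H:2]2C(=O)OC[C@H:7]12`

Each of the two reactions drawn here, read from left to right, is a 1,3-dipolar cycloaddition of a nitrone to an alkene.

Just one swap between the two drawings: the group on C1 is cyclopropyl in the cyclopropyl member and methyl in the methyl member. Everything else is identical. The dipole in each is a nitrone: C1 is double-bonded to N4, and besides the varied group it carries one hydrogen. N4 carries the positive formal charge, a methyl group and O8, and O8 carries the negative formal charge. The alkene, the same molecule in both members, is a five-membered unsaturated lactone. C2 and C7 are its alkene carbons; C2 is attached to the carbonyl carbon, and C7 to the ring methylene, which connects to the ring oxygen. Two bonds form: C1-C7 and O8-C2. Nothing breaks outright, but C1-N4 drops to a single bond and C7-C2 drops to a single bond. Worth remembering: the varied group sits directly on C1, an atom that gains a bond. Each product is a neutral bicycle: a new isoxazolidine ring of five atoms, running N4, O8, C2, C7, C1, fused to the lactone along C7-C2. In it, C1 still holds the varied group and N4 its methyl.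

No structure is optimised anew for either level: the geometries are those of B3LYP-D3(BJ)/def2-SVP; the two barriers have the same kind of zero: the separated molecules; electronic energy and the gas phase apply to every barrier here; gaps of 1.0 kcal/mol or less are left uncalled.

At M06-2X/def2-TZVP one finds a barrier of 16.1 kcal/mol for the cyclopropyl member and of 16.7 kcal/mol for the methyl member; with 0.6 kcal/mol between the two, the barriers are too close to call.

At ωB97M-V/def2-TZVP the barrier is 14.3 kcal/mol for the cyclopropyl member and 15.6 kcal/mol for the methyl member: the cyclopropyl member has the lower barrier, by 1.3 kcal/mol.

Between M06-2X/def2-TZVP and ωB97M-V/def2-TZVP the two barriers move by -1.8 kcal/mol (the cyclopropyl member) and -1.1 kcal/mol (the methyl member); with its sign, as the methyl member's barrier less the cyclopropyl member's, the gap reads +0.6 kcal/mol and then +1.3 kcal/mol: a move of 0.7 kcal/mol.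

For the 357 pairs counted in this class, which 451 reactions make up, a gap moves by 0.2 kcal/mol in the median where a barrier moves by 0.7 kcal/mol (sizes alone), and by 0.4 kcal/mol or less in eight pairs of ten; where the gap is called at M06-2X/def2-TZVP, in 239 pairs, the order holds at ωB97M-V/def2-TZVP in 228, turns in none and is too close to call in 11; this pair is among those counted.

When a further pair of the class is taken up, carry the gap over from M06-2X/def2-TZVP to ωB97M-V/def2-TZVP unchanged and allow 0.4 kcal/mol, which covers eight cases of ten; the barriers themselves move at least twice as far: 0.7 kcal/mol in the median against 0.2 kcal/mol; what is counted is what the change of level does to a pair's gap, not the error of either level.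

Here the gap moves by 0.7 kcal/mol, which is beyond the allowance of 0.4 kcal/mol; the order of the two is too close to call at M06-2X/def2-TZVP and called at ωB97M-V/def2-TZVP, with the cyclopropyl member the lower.

How often such an estimate holds was counted on some computed cases of the class; for further cases it may hold less often.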